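What comes to mind first on seeing `Fc1cccc([N:4]=[N+:7]=[N-:2])c1.O=C[CH:5]=[CH2:9]>>O=C[C@H:5]1[N:4](c2cccc(F)c2)[N:7]=[N:2][CH2:9]1`? The forecaster thought of the azide closing onto the carbon-carbon double bond to give a five-membered ring. As drawn, from left to right, this step is a 1,3-dipolar cycloaddition of an azide to an alkene. Partner A is `[N-:2]=[N+:7]=[N:4]c1cccc(F)c1`, which bears N2, N4 and N7, and partner B is `[CH2:9]=[CH:5]C=O`, which bears C5 and C9.

Start with the drawing. N4 carries the fluorophenyl ring and C5 carries the aldehyde group. N2 is the free end of the azide, and C9 is the methylene end of the alkene. Two bonds form, N4-C5 and N2-C9, and N7, the middle nitrogen, ends up in the ring between N4 and N2.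

The forecaster reasoned that the aldehyde group would draw electron density away from the alkene and make C9 the electrophilic end. It expected the filled orbital of the azide, which it mistakenly took to be centred on N2 rather than on the substituted nitrogen N4, to reach toward C9. The forecaster wrongly judged N4 the poorer donor of the two end nitrogens, when it is in fact the azide's nucleophilic end. On that premise, N2-C9 should be the shorter of the two new bonds at the saddle point, and N4-C5 should be the longer one.

The barrier was a matter of two costs and one help. The forecaster argued that the straight azide would have to bend and give up part of its delocalization. It also argued that the alkene would have to twist out of conjugation with the aldehyde. The forecaster thought that the match between the two partners would ease this bill somewhat, and it settled on a barrier from that balance. For the look of the saddle point, the forecaster pictured both new bonds still stretched and the azide already bent. It concluded that the transition state would be central.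

Now the saddle point itself, in which the aldehyde's carbonyl group lies s-trans to the reacting carbon-carbon double bond. The optimised structure has N2-C9 at 1.99 Å at the transition state. The forecast of 2.10 Å for N2-C9 turned out 0.11 Å too long, which counts as a hit. The finished ring has N2-C9 at 1.48 Å at the product end of the path. The other new bond comes in with N4-C5 at 2.18 Å at the transition state. The forecast of 2.35 Å for N4-C5 turned out 0.17 Å too long. In the finished ring the calculation has N4-C5 at 1.46 Å at the product end of the path.

How far have the bonds come by then? Charges are IAO charges and bond orders are Wiberg bond orders in the IAO basis, at B3LYP-D3(BJ)/def2-SVP. Along the path the bonds change in one stage. The new bonds stand with N4-C5 with a bond order of 0.30 at the transition state and N2-C9 with a bond order of 0.46. The bonds already present in the two partners show N4-N7 with a bond order of 1.41, C5-C9 with a bond order of 1.45 and N2-N7 with a bond order of 2.04. Counted as progress, N4-C5 stands at 31% of its change in bond order, and N2-C9 stands at 45% of its change in bond order. The two forming bonds have made 38% of their change in bond order on average. The blind forecast that the transition state would be central does not hold: this is an early transition state.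

That leaves the energy, and with it the terms of the comparison: here the level is PBE0-D3(BJ)/def2-TZVP//B3LYP-D3(BJ)/def2-SVP in the gas phase, energies are told in electronic energy with zero-point energy and a barrier is measured from the separated molecules, save where something else is named. Getting the two molecules into shape has a price. The electronic distortion energy of partner A at B3LYP-D3(BJ)/def2-SVP in the gas phase, 23.1 kcal/mol, is larger than that of partner B, 7.4 kcal/mol. Set against this stands an electronic interaction energy of -18.8 kcal/mol between the two distorted partners at the transition state at B3LYP-D3(BJ)/def2-SVP in the gas phase. For the step as a whole, the calculation arrives at a reaction energy of -24.0 kcal/mol in electronic energy with zero-point energy between the separate, relaxed molecules of the two sides at PBE0-D3(BJ)/def2-TZVP//B3LYP-D3(BJ)/def2-SVP in the gas phase. Last comes the height of the pass. In the calculation, one set of structures, the saddle point and the minima on both sides as optimised at B3LYP-D3(BJ)/def2-SVP, gives a barrier in electronic energy with zero-point energy above the separated molecules in the gas phase of 12.8 kcal/mol at B3LYP-D3(BJ)/def2-SVP, 11.2 kcal/mol at B3LYP-D3(BJ)/6-31G(d), 16.9 kcal/mol at B3LYP-D3(BJ)/def2-TZVP, 19.6 kcal/mol at ωB97M-V/def2-TZVP and 15.5 kcal/mol at PBE0-D3(BJ)/def2-TZVP. The blind forecast of 18.0 kcal/mol for the barrier in electronic energy with zero-point energy above the separated molecules at PBE0-D3(BJ)/def2-TZVP//B3LYP-D3(BJ)/def2-SVP in the gas phase turned out 2.5 kcal/mol too high.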